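`[F:3][C:4][F:5].O=[N+]([O-])c1cccc([C:8]#[C:7]c2ccccc2)c1>>O=[N+]([O-])c1cccc([C:8]2=[C:7](c3ccccc3)[C:4]2([F:3])[F:5])c1`

`[F:3][C:4][F:5].COC(OC)[C:8]#[C:7]c1ccccc1>>COC(OC)[C:8]1=[C:7](c2ccccc2)[C:4]1([F:3])[F:5]`

Taken from left to right as drawn, each of the two reactions is an addition of a singlet carbene to an alkyne (a cyclopropene forms).

One swap separates the two: the group on C8 is 3-nitrophenyl in the 3-nitrophenyl member and dimethoxymethyl in the dimethoxymethyl member. Left-hand side of each: two separate molecules. One is difluorocarbene, with C4 carrying F3 and F5. The other is an alkyne, C8 triple-bonded to C7, with a phenyl ring on C7 and the varied group on C8. Right-hand side of each: one molecule, a cyclopropene, whose three-membered ring is C4, C7 and C8.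

Bond changes, the same for both members: two bonds form, C4-C8 and C4-C7. C8-C7 is drawn triple on the left-hand side and double on the right-hand side. No drawn bond breaks.

Where the varied group sits: directly on C8, one of the atoms whose bonds change, on both sides. On the left-hand side C8 is an alkyne carbon; on the right-hand side it is a ring carbon bonded to C4 and C7. In the 3-nitrophenyl member, a benzene ring carbon is the atom bonded to C8, and the nitro group stands meta to that carbon, further off. In the dimethoxymethyl member, the atom bonded to C8 is a carbon holding one hydrogen and two methoxy groups, with that carbon between each oxygen and C8.

Reaction energies are ranked with their signs, the more negative being the lower, and not ranked at 1.0 kcal/mol or less apart; a reaction energy is, for both members, the difference between the separate, relaxed molecules of the two sides, left-hand side subtracted from right-hand side; at neither level is a structure relaxed again: reactants and products stand as optimised at B3LYP-D3(BJ)/def2-SVP; the four reaction energies are electronic energies, computed for the gas phase.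

The 3-nitrophenyl member's reaction energy at B3LYP/def2-SVP amounts to -52.8 kcal/mol, the dimethoxymethyl member's to -56.7 kcal/mol; the dimethoxymethyl member's reaction energy is the lower of the two, by 3.9 kcal/mol.

The 3-nitrophenyl member has a reaction energy of -57.5 kcal/mol at B3LYP-D3(BJ)/def2-SVP, the dimethoxymethyl member one of -61.5 kcal/mol: the dimethoxymethyl member is lower in reaction energy by 4.0 kcal/mol.

Run the dimethoxymethyl member's reaction forwards and the 3-nitrophenyl member's backwards, on paper: the energy of that exchange is the dimethoxymethyl member's reaction energy less the 3-nitrophenyl member's.

The shifts from B3LYP/def2-SVP to B3LYP-D3(BJ)/def2-SVP are -4.7 kcal/mol (the 3-nitrophenyl member) and -4.8 kcal/mol (the dimethoxymethyl member); with its sign, the difference is -3.9 kcal/mol before and -4.0 kcal/mol after the change, 0.1 kcal/mol apart.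

From 147 reactions of this class 249 pairs were formed and counted: one reaction energy shifts by 4.6 kcal/mol and a pair's difference by 0.3 kcal/mol (median sizes); in eight pairs out of ten the difference changes by 0.8 kcal/mol at most; a lower member is named at B3LYP/def2-SVP in 67 pairs; at B3LYP-D3(BJ)/def2-SVP that member stays lower in 54, gives way in 1, and the call is too close in 12; this pair is one of the pairs counted for the class.

If a further pair from the class is to be judged, the difference at B3LYP/def2-SVP is kept as the estimate at B3LYP-D3(BJ)/def2-SVP, with 0.8 kcal/mol either way covering eight cases out of ten; in 54 of the 67 ranked pairs the lower member stays the same; a difference changes by 0.3 kcal/mol in the median, a reaction energy on its own shifts by 4.6 kcal/mol: at least twice as much; the accuracy of either level is not what these counts test.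

This pair's own difference changes by 0.1 kcal/mol between the two settings, within the rule's 0.8 kcal/mol; the dimethoxymethyl member stays the lower member, at B3LYP/def2-SVP and at B3LYP-D3(BJ)/def2-SVP.

How often such an estimate holds was counted on some computed cases of the class; for further cases it may hold less often.

The reaction energies are better taken from ωB97M-V/def2-TZVP, which on the same geometries gives -51.7 kcal/mol for the 3-nitrophenyl member and -54.2 kcal/mol for the dimethoxymethyl member.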